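`CC(=O)[C:1]#[N+:4][O-:3].C1CC1[C:2]#[CH:6]`

Let us take this case from the bonds outward. Two bonds have to be made: C1-C2 forms and O3-C6 forms. None is listed as breaking. Here is the whole reaction with its labels: `CC(=O)[C:1]#[N+:4][O-:3].C1CC1[C:2]#[CH:6]>>CC(=O)[c:1]1[n:4][o:3][cH:6][c:2]1C1CC1`.

Look at the two partners. One is `CC(=O)[C:1]#[N+:4][O-:3]`. Its C1 carries an acetyl group on one side and is drawn with a triple bond to N4 on the other; N4 bears a formal positive charge and O3 a formal negative one. The other partner is `C1CC1[C:2]#[CH:6]`. There C2 carries a cyclopropyl ring, and C6 is the end of the alkyne that holds a hydrogen. What does the product look like? It is `CC(=O)[c:1]1[n:4][o:3][cH:6][c:2]1C1CC1`, a five-membered ring made of C1, N4, O3, C6 and C2, with the acetyl group still on C1 and the cyclopropyl ring still on C2, so the two substituents end up on neighbouring ring carbons.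

At the transition state the reacting atoms form a ring of five atoms. Three bonds of that ring exist already in the partners, and they stay bonded throughout while their bond orders go down in the calculation. The other two are the new ones, and these you will follow.

What is open? Where on the path does the transition state lie? How high is it? Do the bonds change in one go or in separate stages? And how long are the two new bonds at the top and near the end?

Two conventions are needed, each stated once. On bonding: by bond order is meant the Wiberg bond order in the IAO basis, by charge the IAO charge. On energies: barriers are counted from the complex of the two partners; unless something else is named they are given in electronic energy, in the gas phase, at B3LYP-D3(BJ)/def2-SVP.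

Start with the shape of the path, where along the path the bonds change in one stage. Where is the top? In the computed path the transition state comes at 24% of the stretch of the path in which the bonds change, and judged by how far the bond changes have come, the transition state is early.

Now go to that point and look at the two gaps that have to close, carbon to carbon and oxygen to carbon. You find that at 24% of the stretch of the path in which the bonds change the electronic energy at B3LYP-D3(BJ)/def2-SVP in the gas phase is 14.7 kcal/mol above the complex of the two partners, with C1-C2 at 2.26 Å (bond order 0.26), O3-C6 at 2.36 Å (0.19).

How high is that for the reaction as a whole? The path's own level yields a 14.7 kcal/mol barrier in electronic energy above the complex of the two partners at B3LYP-D3(BJ)/def2-SVP in the gas phase. A single-point energy on the same geometry comes out as a 17.5 kcal/mol barrier in electronic energy above the complex of the two partners at ωB97M-V/def2-TZVP//B3LYP-D3(BJ)/def2-SVP in the gas phase.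

Past the top, ask of each new bond where its change reaches the midpoint. For the carbon-carbon bond, C1-C2 is half changed at 46% of the stretch of the path in which the bonds change. For the oxygen-carbon bond, O3-C6 is half changed at 56% of that stretch.

What remains to look at? The product end. There you want to know what lengths and bond orders the two new ring bonds have, and where the energy stands relative to the complex. Close to the end of the stretch, at 97% of the stretch of the path in which the bonds change the electronic energy at B3LYP-D3(BJ)/def2-SVP in the gas phase is 62.9 kcal/mol below the complex of the two partners, with C1-C2 at 1.51 Å (bond order 1.13), O3-C6 at 1.48 Å (1.04).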